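`C[C:7](/[C:6](N)=[C:9](\C)N)=[C:8](\C)N`

Look at what hangs on the four carbons that react. C8 and C9, the two ends of the chain, each carry a methyl group and an amino group. C7, next to C8, carries a methyl group, and C6, next to C9, carries an amino group. Every carbon of the chain has something on it, and no hydrogen sits directly on any of the four. The chain has two double bonds, C7-C8 and C6-C9, joined through the single bond C6-C7. The reaction as drawn is `C[C:7](/[C:6](N)=[C:9](\C)N)=[C:8](\C)N>>C[C:7]1=[C:6](N)[C:9](C)(N)[C:8]1(C)N`.

Reading the drawing, C9-C8 forms and closes the ring. C6-C7 rises to a double bond. C6-C9 drops to a single bond, and C7-C8 drops to a single bond. The drawn product is a four-membered ring of carbons with one double bond in it, and that double bond carries the methyl group of C7 and the amino group of C6. C8 and C9 each end up with four neighbours: a methyl group, an amino group and two ring carbons. No bond breaks in this step.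

The forecaster reasoned that the cost should lie in twisting C8 and C9 out of the plane of the diene. It expected the conjugation of the chain to be lost on closing, and it expected the tight new ring to add to the cost. The forecaster argued that the amino groups on C8 and C9 would give up their share of that conjugation. The forecaster inferred a figure for the barrier from these costs. Closing was expected to be uphill, so the transition state should come late with the new bond nearly made. A single stage with no intermediate was expected as well.

The level is B3LYP-D3(BJ)/def2-SVP in the gas phase and the energies are given in electronic energy, unless something else is named; a barrier is counted from the minimum at the reactant end of the path. Charges are IAO charges and bond orders are Wiberg bond orders in the IAO basis.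

The bond to watch along the path is C9-C8: at 25% of the stretch of the path in which the bonds change the electronic energy at B3LYP-D3(BJ)/def2-SVP in the gas phase is 31.8 kcal/mol above the minimum at the reactant end of the path, with C9-C8 at 2.62 Å (bond order 0.14).

Where does the transition state lie? The transition state comes at 56% of the stretch of the path in which the bonds change. On position, the blind forecast that the transition state would be late does not hold: judged by how far the bond changes have come, the transition state is central.

How high is that point? The calculation gives a barrier in electronic energy above the minimum at the reactant end of the path at B3LYP-D3(BJ)/def2-SVP in the gas phase that comes to 42.0 kcal/mol. Beside it stands a barrier in electronic energy above the minimum at the reactant end of the path at ωB97M-V/def2-TZVP//B3LYP-D3(BJ)/def2-SVP in the gas phase that comes to 44.0 kcal/mol. The blind forecast of 42.0 kcal/mol for the barrier in electronic energy above the minimum at the reactant end of the path at B3LYP-D3(BJ)/def2-SVP in the gas phase was exactly right, which counts as a hit.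

How many stages does the path run in? The blind forecast that the path would run in one stage holds: the path runs in one stage.

Read C9-C8 once more: at 100% of the stretch of the path in which the bonds change the electronic energy at B3LYP-D3(BJ)/def2-SVP in the gas phase is 22.6 kcal/mol above the minimum at the reactant end of the path, with C9-C8 at 1.68 Å (bond order 0.84). At 100% of that stretch the path is not yet at its end: the energy there lies 10.6 kcal/mol above the minimum at the product end of the path. The step carries a 12.0 kcal/mol reaction energy in electronic energy between the minima at the two ends of the path at B3LYP-D3(BJ)/def2-SVP in the gas phase.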